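Which bonds have to be made and broken in the step `COC[C:6](=[CH2:5])/[CH:2]=[CH:11]\[CH:8]=[CH:1]/[CH3:9]>>COC/[C:6]([CH3:5])=[CH:2]/[CH:11]=[CH:8]\[CH:1]=[CH2:9]`, and what stands on the reacting atoms? The step drawn here, read from left to right, is a [1,7]-sigmatropic hydrogen shift.

The bond H9-C5 has to form, and the bond H9-C9 has to break. C9 and C5 are the two ends of an open chain of seven carbon atoms, which runs C9, C1, C8, C11, C2, C6, C5. The reactant is a methyl ether built on that chain, with three double bonds, C1-C8, C11-C2 and C6-C5, separated by the two single bonds C8-C11 and C2-C6. C9 is a methyl carbon: it bears H9 and two further hydrogens, and its one carbon neighbour is C1. C5 is a terminal methylene carbon with two hydrogens of its own, joined only to C6. C1, C8, C11 and C2 each bear one hydrogen. C6 bears no hydrogen; its third substituent is a methoxymethyl group, and none of the bonds of that group stands among those that change.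

Along the chain, every bond between C9 and C5 changes its order. C6-C5 drops to a single bond, C11-C2 drops to a single bond, and C1-C8 drops to a single bond. C9-C1 rises to a double bond, C8-C11 rises to a double bond, and C2-C6 rises to a double bond. The product is again an open-chain methyl ether with three double bonds: C5 is now a methyl carbon bearing the former H9, C9 is a terminal methylene carbon, and C6, still carrying the methoxymethyl group, is doubly bonded to C2.

Counted from the reactant at its lowest located minimum; in this class one molecule passes through the saddle point; all at B3LYP-D3(BJ)/def2-SVP, geometries and harmonic frequencies too, as an ideal gas at 298.15 K and 1 atm. The Gibbs free energy of activation is the electronic barrier plus the changes in zero-point energy and thermal enthalpy, plus the entropy term, which is minus the temperature times the change in entropy. 20.0 kcal/mol in electronic energy, 18.9 kcal/mol in free energy: a correction of -1.1 kcal/mol. Over 333 counted reactions of the class: a median of -0.6 kcal/mol, -1.4 kcal/mol to 0.0 kcal/mol for four in five; here it lies inside that range. Taking 0.6 kcal/mol off the electronic barrier of each of these reactions gave the one in free energy to within 0.8 kcal/mol in at least four cases in five: the margin to keep. 20.0 kcal/mol less 0.6 kcal/mol leaves 19.4 kcal/mol; computed: 18.9 kcal/mol; the gap, 0.5 kcal/mol, lies inside the margin.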